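How high is the barrier when one ring system turns past another about a single bond, in each of the molecules below? Geometries and energies rest on OrbMol v2 (a neural network potential). The drawings come first, and each one is read outward from the bond that turns. `[cH:3]1ccc2[c:2]([c:6]1-[c:4]1[n:1]c(s[c:5]1F)[C@@H]1CCCN1C([C@H](C1CCOCC1)NC(=O)[C@@H](NC)C)=O)[cH:7]ccc2` (case A) has a naphthalene unit joined through C6-C4 to a thiazole, a five-membered ring holding sulfur and nitrogen. Next to the axis of case A, C5 bears a fluorine, N1 is bare, C2 belongs to a fused ring and C3 bears a hydrogen. The remaining carbon of the thiazole carries a pyrrolidine ring, whose nitrogen starts a chain of two amide links with a six-membered oxygen ring on its side. `c1c[c:12](-[c:9]2[n:11]([n:13]nc2C(Nc2ccccc2)=O)-[c:14]2[c:10]3c(nc[cH:15]2)cc(cc3)Cl)ccc1` (case B) has a triazole, a five-membered ring with three adjacent nitrogens, joined through N11-C14 to a quinoline with a chlorine on its benzene part. Of the four atoms beside the axis of case B, C9 bears an aryl ring, N13 is bare, C10 belongs to a fused ring and C15 bears a hydrogen. C12 belongs to a phenyl group, and the remaining triazole carbon carries an amide with a second phenyl group on its nitrogen. `[c:20]12[c:24](-[n:23]3[c:17](c(C(N/C(=N\[H])N)=O)c[n:22]3)[CH2:19]OC)[cH:18]ccc2[nH]c(=O)cc1` (case C) has a pyrazole joined through N23-C24 to the benzene part of a quinolinone, whose other ring holds a carbonyl group and a ring nitrogen bearing hydrogen. Next to the axis of case C, C17 bears a methylene carbon, N22 is bare, C20 belongs to a fused ring and C18 bears a hydrogen. A methoxy group sits on C19, and the remaining substituted pyrazole carbon carries a carbonyl group attached to a guanidine. These molecules differ in more than the groups next to the axis. Each moving bond joins a five-membered ring to a fused pair of six-membered rings. The step, each time, is a biaryl-type turn through the plane. How do the barriers rank? Each path is followed here from the first minimum over the transition state to the second minimum. At the saddle point C2 of case A faces N1 and C3 faces C5. The twist of one ring against the other of case A moves from about 45° through 2° at the transition state to about 40°. At the transition state, where C2 of case A meets N1, H7···N1 is down to 2.10 Å. In the flat form of case B C9 lines up with C15, and N13 with C10. In the first minimum the angle between the two ring planes of case B is about 65°, at the saddle point 0°, in the second minimum about 65°. A turn about C9-C12 of case B comes with the motion. On the edge where C9 of case B faces C15, the closest contact at the transition state is C12···H15 at 2.22 Å. In the flat form of case C C17 lines up with C18, and N22 with C20. In the first minimum the angle between the two ring planes of case C is about 65°, at the transition state 10°, in the second minimum about 60°. C19-C17 of case C turns as well on the way. The potential imitates ωB97M-V in def2-TZVPD. Where C17 of case C passes C18, H19···H18 closes to 1.80 Å at the transition state. Gas-phase electronic energy is meant, counted from the starting minimum. The calculation gives a barrier of 3.1 kcal/mol for case A and an 8.6 kcal/mol barrier for case B. The same calculation yields a 14.1 kcal/mol barrier for case C. A single starting conformer stands behind each barrier. End minus start of case A is 0.3 kcal/mol, too little to call one the lower. End minus start of case B is 0.0 kcal/mol, too little to call one the lower. A single saddle point was computed in each molecule, and others may exist. The end of case C lies at 0.3 kcal/mol against the start, which counts as level. The barriers rise in the order case A, case B, case C.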